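Start from the drawing: `N#Cc1ccc(C[C:8](c2nn3c(c2Cl)CCCC3)=[O:4])nc1.[FeH2:6]<-1<-2(<-[NH:5](CC[P:3]1(C)C)CC[P:9]2(C)C)<-[C-]#[O+]>>[FeH+:6]<-1<-2(<-[P:9](C)(C)CC[NH:5]2CC[P:3]1(C)C)<-[C-]#[O+].N#Cc1ccc(C[C@H:8](c2nn3c(c2Cl)CCCC3)[O-:4])nc1`. As the drawing has it, C8-H6a forms, and Fe6-H6a breaks. A neural network potential named OrbMol v2 produced geometries and energies. What sits on the metal? At the start Fe6 holds carbon monoxide and an amine pincer with two dimethylphosphino arms. Iron also carries the hydrides H6a and H6b, N5 carries H5, and P3 and P9 each reach N5 through a chain of two carbons. Now turn to the partner, a ketone in which C8 carries O4, a chlorinated pyrazole ring fused to a six-membered ring, and a methylene linked to a pyridine with a cyano group. At the start the two molecules form a single complex. What kind of step is this? What happens here is a hydride transfer from iron to a carbonyl carbon, which gives an ion pair. And what holds the product form together? The step ends at an ion pair, in which O4 is held by H5 on N5. Though it is not drawn, at the end H6a is still held by Fe6 as well. Keep that picture in mind as you follow the forecast.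

The forecaster was given the drawing, the kind of step, the method and a note on the starting form, but no number. The forecaster reasoned that H6a left iron from the site opposite the other hydride, H6b, which weakened Fe6-H6a and made it strongly hydridic. It took the electron-rich phosphine arms, with their small methyl groups, to push further density onto the metal, while the lone carbon monoxide withdrew only mildly, and it judged iron a strong hydride donor. It saw a good acceptor in the ketone, since the electron-poor chlorinated pyrazole ring and the cyano-bearing pyridine both lowered the acceptor orbital at C8. It expected H5 on N5 to hydrogen-bond to O4 and polarise the carbonyl as hydride arrived, and it took an outer-sphere path with no prior ligand loss to promise a low barrier. Charge separation in the gas phase looked costly, yet the forecaster counted on the tight contact between O4 and H5, on the electron-poor rings, and on H6b moving into a stronger bonding position, and it judged the step slightly uphill. The forecaster reasoned that such a balanced step implied a fairly central, slightly early saddle point, with Fe6-H6a modestly stretched and C8-H6a still long, though it was mistaken to infer the early lean from a slightly uphill step, for which Hammond's postulate would, if anything, suggest a late lean.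

Now to the calculation. All three points were computed with paired spins, as a singlet. How far has the hydride travelled? At the transition state C8-H6a comes to 1.60 Å, and Fe6-H6a is 1.65 Å at the transition state. The guess for C8-H6a at the saddle point, 1.62 Å, turned out 0.02 Å too long, and the guess for Fe6-H6a at the saddle, 1.66 Å, lay 0.01 Å too long. What of the amine proton? O4···H5 is 2.07 Å at the transition state, and N5-H5 is 1.03 Å in the transition state. O4-C8 stands at 1.25 Å at the transition state. And the rest of the metal's shell? At the saddle point Fe6-H6b reads 1.54 Å. Fe6-P3 is 2.21 Å at the saddle point, and at the saddle point Fe6-P9 stands at 2.17 Å. No bond lengths are given for the start and the end, as too few were checked.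

Next come the energies. OrbMol v2 approximates ωB97M-V/def2-TZVPD; a small network trained at that level on like steps corrected the electronic energies. The electronic energies include no zero-point energy, while a hydrogen moves in this step. Counting starts at the starting minimum, in gas-phase electronic energy. The calculation gives a 6.2 kcal/mol barrier. The barrier counts from a single conformer and arrangement of the partners, and a lower one is not ruled out. How did the forecast fare? The guess of 9.0 kcal/mol for the barrier turned out 2.8 kcal/mol too high. And where does the step end? The step ends 1.9 kcal/mol above its start. The guess of 3.0 kcal/mol for end minus start lay 1.1 kcal/mol too high.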